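`Cl[c:9]1o[cH:7][cH:5][cH:1]1.O=C/[CH:6]=[CH:3]/c1ccco1`

Six atoms make up the ring in which the bonds change: C9, C1, C5 and C7 of the furan ring in `Cl[c:9]1o[cH:7][cH:5][cH:1]1`, with C6 and C3 of the alkene in `O=C/[CH:6]=[CH:3]/c1ccco1`. C9 carries the chlorine, and C7 is the other carbon bonded to the ring oxygen. C6 carries the formyl group, and C3 carries the furyl group. A sceptic has to know at once which end meets which, and the structures allow two answers. On the ortho paths C9-C6 and C7-C3 form, as in `Cl[c:9]1o[cH:7][cH:5][cH:1]1.O=C/[CH:6]=[CH:3]/c1ccco1>>O=C[C@@H:6]1[C@:9]2(Cl)O[C@@H:7]([CH:5]=[CH:1]2)[C@H:3]1c1ccco1`. On the meta paths C9-C3 and C7-C6 form, as in `Cl[c:9]1o[cH:7][cH:5][cH:1]1.O=C/[CH:6]=[CH:3]/c1ccco1>>O=C[C@@H:6]1[C@@H:7]2O[C@@:9](Cl)([CH:1]=[CH:5]2)[C@H:3]1c1ccco1`. On every path C1-C5 rises to a double bond, and C9-C1, C5-C7 and C6-C3 drop to a single bond. Each pairing then goes by two names, exo and endo, and each name ends at its own product: exo ortho at `O=C[C@H]1[C@H](c2ccco2)[C@@H]2C=C[C@@]1(Cl)O2`, endo ortho at `O=C[C@@H]1[C@@H](c2ccco2)[C@@H]2C=C[C@@]1(Cl)O2`, exo meta at `O=C[C@@H]1[C@H]2C=C[C@](Cl)(O2)[C@H]1c1ccco1` and endo meta at `O=C[C@@H]1[C@@H](c2ccco2)[C@]2(Cl)C=C[C@H]1O2`.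

What stays open? How far has each new bond come at the transition state? How high is each barrier? Do the barriers separate the four paths, and if they do, by what gap? What differs between the transition states themselves?

A measure has to be fixed before any number deserves trust: by bond order is meant the Wiberg bond order in the IAO basis, by charge the IAO charge, at B3LYP-D3(BJ)/def2-SVP. Heights need a reference too: barriers are counted from the separated molecules; unless something else is named they are given in electronic energy, in the gas phase, at ωB97M-V/def2-TZVP//B3LYP-D3(BJ)/def2-SVP. And where does each transition state stand along its path? The transition state is central in all four paths.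

Start with the exo ortho path and ask how far each new bond has come. C9-C6 has covered 39% of the way to its product bond order at the transition state of the exo ortho path, and C7-C3 has covered 55% of the way to its product bond order. The two alkene carbons carry -0.22 e on C6 and -0.13 e on C3. The path comes to a 21.4 kcal/mol barrier in electronic energy above the separated molecules at ωB97M-V/def2-TZVP//B3LYP-D3(BJ)/def2-SVP in the gas phase on the exo ortho path. The step as a whole shows a reaction energy of -10.0 kcal/mol in electronic energy between the separate, relaxed molecules of the two sides at ωB97M-V/def2-TZVP//B3LYP-D3(BJ)/def2-SVP in the gas phase on the exo ortho path.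

The same questions go to the endo ortho path. C9-C6 has covered 36% of the way to its product bond order at the transition state of the endo ortho path, and C7-C3 has covered 58% of the way to its product bond order. The alkene carbons carry -0.22 e on C6 and -0.12 e on C3. This path has a 20.0 kcal/mol barrier in electronic energy above the separated molecules at ωB97M-V/def2-TZVP//B3LYP-D3(BJ)/def2-SVP in the gas phase on the endo ortho path, and the whole step shows a reaction energy of -10.1 kcal/mol in electronic energy between the separate, relaxed molecules of the two sides at ωB97M-V/def2-TZVP//B3LYP-D3(BJ)/def2-SVP in the gas phase on the endo ortho path.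

Now the other pairing, with the exo meta path. C9-C3 has covered 51% of the way to its product bond order at the transition state of the exo meta path, and C7-C6 has covered 45% of the way to its product bond order. Its alkene carbons carry -0.14 e on C3 and -0.21 e on C6. The path comes to a 19.9 kcal/mol barrier in electronic energy above the separated molecules at ωB97M-V/def2-TZVP//B3LYP-D3(BJ)/def2-SVP in the gas phase on the exo meta path, and the whole step shows a reaction energy of -10.9 kcal/mol in electronic energy between the separate, relaxed molecules of the two sides at ωB97M-V/def2-TZVP//B3LYP-D3(BJ)/def2-SVP in the gas phase on the exo meta path.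

The endo meta path remains. C9-C3 has covered 50% of the way to its product bond order at the transition state of the endo meta path, and C7-C6 has covered 49% of the way to its product bond order. Its alkene carbons carry -0.14 e on C3 and -0.20 e on C6. This path has a 20.9 kcal/mol barrier in electronic energy above the separated molecules at ωB97M-V/def2-TZVP//B3LYP-D3(BJ)/def2-SVP in the gas phase on the endo meta path, and the whole step shows a reaction energy of -9.5 kcal/mol in electronic energy between the separate, relaxed molecules of the two sides at ωB97M-V/def2-TZVP//B3LYP-D3(BJ)/def2-SVP in the gas phase on the endo meta path.

Can the barriers name one path? The barrier in electronic energy above the separated molecules at ωB97M-V/def2-TZVP//B3LYP-D3(BJ)/def2-SVP in the gas phase of the endo ortho path and that of the exo meta path lie 0.1 kcal/mol apart, which counts as about the same. The exo meta path and the endo ortho path lie too close to name a winner. Over the whole set, the calculation leaves a range of 1.5 kcal/mol between the lowest and the highest value of the barrier in electronic energy above the separated molecules at ωB97M-V/def2-TZVP//B3LYP-D3(BJ)/def2-SVP in the gas phase in the series.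

What then sets the pairs apart, one pair at a time? Within the ortho pairing, the barrier in electronic energy above the separated molecules at ωB97M-V/def2-TZVP//B3LYP-D3(BJ)/def2-SVP in the gas phase on the exo ortho path, 21.4 kcal/mol, is higher than that on the endo ortho path, 20.0 kcal/mol. Within the meta pairing, the barrier in electronic energy above the separated molecules at ωB97M-V/def2-TZVP//B3LYP-D3(BJ)/def2-SVP in the gas phase of the endo meta path and that of the exo meta path lie 1.0 kcal/mol apart, which counts as about the same. Between the two exo paths, going from the exo meta path to the exo ortho path raises the barrier in electronic energy above the separated molecules at ωB97M-V/def2-TZVP//B3LYP-D3(BJ)/def2-SVP in the gas phase by 1.5 kcal/mol, from 19.9 kcal/mol to 21.4 kcal/mol. One cross pair is still unasked: the barrier in electronic energy above the separated molecules at ωB97M-V/def2-TZVP//B3LYP-D3(BJ)/def2-SVP in the gas phase on the exo ortho path, 21.4 kcal/mol, and that on the endo meta path, 20.9 kcal/mol, are about the same.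

And how evenly do the two new bonds share the work inside a single transition state? For the ortho pairing, at the transition state of the exo ortho path, C7-C3 is further along than C9-C6. The endo partner gives its own answer: C7-C3 is further along than C9-C6 at the transition state of the endo ortho path. For the meta pairing, at the transition state of the endo meta path, C9-C3 and C7-C6 are about equally far along.

One check remains for the two paths named in the gap, at the level of the geometries. The exo meta path has an 18.1 kcal/mol barrier in electronic energy above the separated molecules at B3LYP-D3(BJ)/def2-SVP in the gas phase on the exo meta path. The endo ortho path has an 18.1 kcal/mol barrier in electronic energy above the separated molecules at B3LYP-D3(BJ)/def2-SVP in the gas phase on the endo ortho path.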